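What is the barrier of the step `Br[C:5]([CH:6]=[CH2:1])=[CH2:2].FC(F)(F)c1cccc(C[CH:7]=[O:4])c1>>FC(F)(F)c1cccc(C[C@@H:7]2[CH2:1][CH:6]=[C:5](Br)[CH2:2][O:4]2)c1`, when one saddle point can be quoted as several numbers? The ring in which the bonds change holds six atoms at the transition state, which is exo: C1, C6, C5, C2, O4 and C7. C1-C7 and C2-O4 are the two bonds that form. C7-O4 drops to a single bond; C1-C6 drops to a single bond; C5-C2 drops to a single bond; C6-C5 rises to a double bond. The bromine stays on C5, and the aryl methylene group stays on C7. The step drawn here, read from left to right, is a hetero-Diels-Alder reaction of a diene with a heterodienophile.

How high does the saddle point stand? In which kind of energy is that height quoted, and from which zero is it counted? Here the level is ωB97M-V/def2-TZVP//B3LYP-D3(BJ)/def2-SVP in the gas phase, energies are told in electronic energy and a barrier is measured from the separated molecules, save where something else is named. The calculation gives a barrier that comes to 25.3 kcal/mol above the separated molecules, in electronic energy at ωB97M-V/def2-TZVP//B3LYP-D3(BJ)/def2-SVP in the gas phase.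

That is the bare electronic energy, and the other kinds can be taken in turn. Zero-point energy is the energy of vibration that every molecule retains in its lowest vibrational state. With this term, the step shows a barrier that comes to 27.5 kcal/mol above the separated molecules, in electronic energy with zero-point energy at ωB97M-V/def2-TZVP//B3LYP-D3(BJ)/def2-SVP in the gas phase. Enthalpy is next, with a barrier that comes to 26.6 kcal/mol above the separated molecules, in enthalpy at ωB97M-V/def2-TZVP//B3LYP-D3(BJ)/def2-SVP in the gas phase. Free energy in the harmonic treatment brings a barrier that comes to 41.2 kcal/mol above the separated molecules, in free energy (harmonic, 1 atm) at ωB97M-V/def2-TZVP//B3LYP-D3(BJ)/def2-SVP in the gas phase. The low modes after Grimme then give a barrier that comes to 42.4 kcal/mol above the separated molecules, in free energy (low modes after Grimme, 1 atm) at ωB97M-V/def2-TZVP//B3LYP-D3(BJ)/def2-SVP in the gas phase. The change of standard state leads to a barrier that comes to 40.5 kcal/mol above the separated molecules, in free energy (low modes after Grimme, 1 M) at ωB97M-V/def2-TZVP//B3LYP-D3(BJ)/def2-SVP in the gas phase.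

Two starting points are open for two partners: the separated molecules and the complex that they form. Counted from the complex of the two partners the barrier in electronic energy at B3LYP-D3(BJ)/def2-SVP in the gas phase is 7.6 kcal/mol higher than counted from the separated molecules. The depth of the complex is no sharp number here: in a double-zeta basis close partners borrow each other's basis functions, and that lowers both the complex and the transition state by a few kcal/mol against the separated molecules. This complex is the minimum at the reactant end of the path. For this starting point the calculation finds a barrier that comes to 30.1 kcal/mol above the complex of the two partners, in electronic energy at ωB97M-V/def2-TZVP//B3LYP-D3(BJ)/def2-SVP in the gas phase. Beside it stands a barrier that comes to 32.9 kcal/mol above the complex of the two partners, in free energy (low modes after Grimme, 1 M) at ωB97M-V/def2-TZVP//B3LYP-D3(BJ)/def2-SVP in the gas phase.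

Where does the step lead? The step has a reaction energy of -25.3 kcal/mol between the minima at the two ends of the path, in electronic energy at ωB97M-V/def2-TZVP//B3LYP-D3(BJ)/def2-SVP in the gas phase. The path shows a reaction energy of -22.3 kcal/mol between the minima at the two ends of the path, in electronic energy at B3LYP-D3(BJ)/def2-SVP in the gas phase.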